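`C[C:4](=[O:1])[C-:9](C)[N+:6]#[C:7]C1CCCC1`

The two reactions differ in one group, the one on C7: a cyclopentyl group in `C[C:4](=[O:1])[C-:9](C)[N+:6]#[C:7]C1CCCC1`, a 4-fluorophenyl group in `C[C:4](=[O:1])[C-:9](C)[N+:6]#[C:7]c1ccc(F)cc1`. Everything else in the two reactants is drawn alike, down to the methyl groups on C4 and C9. With labels on the reacting atoms, the cyclopentyl member is drawn as `C[C:4](=[O:1])[C-:9](C)[N+:6]#[C:7]C1CCCC1>>C[c:4]1[o:1][c:7](C2CCCC2)[n:6][c:9]1C`, and the 4-fluorophenyl member runs over the same labels. In the reactant as drawn, C7 is triple-bonded to N6, N6 is joined to C9, C9 is joined to C4, and C4 carries O1 as a carbonyl oxygen. One bond forms as drawn, C7-O1, and it closes the chain O1, C4, C9, N6, C7 into a ring. The varied group sits directly on an atom that gains a bond.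

Two things are open. What does the exchange on C7 do to the barrier of this ring closure? And what does each transition state look like at the atoms of the new bond?

The barrier is the place to begin. The level is ωB97M-V/def2-TZVP//B3LYP-D3(BJ)/def2-SVP in the gas phase, the energies are given in electronic energy and a barrier is counted from the reactant at its lowest located minimum, unless something else is named. In the calculation, going from the 4-fluorophenyl member to the cyclopentyl member lowers the barrier in electronic energy above the reactant at its lowest located minimum at ωB97M-V/def2-TZVP//B3LYP-D3(BJ)/def2-SVP in the gas phase by 2.7 kcal/mol, from 4.3 kcal/mol to 1.6 kcal/mol.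

Each member now has its own transition state to look at. The transition state is early in both members. One bond is drawn as forming, and it is the bond on the carbon that carries the changed group. How long is it in each structure? In the optimised structures, C7-O1 at the transition state of the cyclopentyl member, 2.49 Å, is shorter than that bond at the transition state of the 4-fluorophenyl member, 2.56 Å.

For what follows, by bond order is meant the Wiberg bond order in the IAO basis, by charge the IAO charge, at B3LYP-D3(BJ)/def2-SVP. What does the same carbon carry in each structure? The charge on C7 at the transition state of the cyclopentyl member, 0.12 e, is more negative than that at the transition state of the 4-fluorophenyl member, 0.20 e. And O1, the other atom of the new bond? The charge on O1 at the transition state of the 4-fluorophenyl member, -0.49 e, and that at the transition state of the cyclopentyl member, -0.48 e, are about the same.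

The path ends in the ring product, `Cc1nc(C2CCCC2)oc1C` in the cyclopentyl member and `Cc1nc(-c2ccc(F)cc2)oc1C` in the 4-fluorophenyl member. For the whole step, the reaction energy in electronic energy between the reactant and the product, each at its lowest located minimum at ωB97M-V/def2-TZVP//B3LYP-D3(BJ)/def2-SVP in the gas phase for the 4-fluorophenyl member, -50.7 kcal/mol, and that for the cyclopentyl member, -50.1 kcal/mol, are about the same.

A second pair of barriers belongs beside the opening one: the barrier in electronic energy above the reactant at its lowest located minimum at B3LYP-D3(BJ)/def2-SVP in the gas phase for the 4-fluorophenyl member, 3.2 kcal/mol, and that for the cyclopentyl member, 2.8 kcal/mol, are about the same.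

Does the C7-O1 distance at the transition state go along with the barrier in this pair?

In this pair the lower barrier in electronic energy above the reactant at its lowest located minimum at ωB97M-V/def2-TZVP//B3LYP-D3(BJ)/def2-SVP in the gas phase goes with the shorter C7-O1 distance at the transition state.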